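`[H]/N=[CH:9]\OC(N)=O.O=[C:3]=[O:6]`

The carbon C9 has three neighbours: the hydrogen H9, a nitrogen joined by a double bond and carrying a hydrogen of its own, and an oxygen joined by a single bond. The step as drawn is `[H]/N=[CH:9]\OC(N)=O.O=[C:3]=[O:6]>>[H]/N=[C:9](\OC(N)=O)[C:3](=O)[OH:6]`. The steps of its class are taken from two public data sets and computed anew: those in which the same pattern of bonds between the same elements forms, breaks and changes in order.

The oxygen on C9 links it to a carbonyl carbon, and that carbon also bears an amino group, which places a carbamoyl group one oxygen away from the reacting carbon. C9 has no carbon neighbour in this reactant, `[H]/N=C\OC(N)=O`. The partner, `O=[C:3]=[O:6]`, is carbon dioxide: its central carbon C3 bears two oxygens, each by a double bond, and O6 is one of the two. C3 bears no hydrogen. Neither molecule carries a formal charge, and as drawn no bond joins them.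

Reading the two sides against each other gives the changes. Two bonds form: C3-C9 between the two carbons, and O6-H9 between the oxygen of the partner and the hydrogen of the reactant. One bond breaks: C9-H9. C3-O6 drops to a single bond, and the second oxygen on C3 stays joined to it by a double bond. At the saddle point the reacting atoms C3, O6, H9 and C9 form a ring of four atoms. What is new in the product, `[H]/N=[C:9](\OC(N)=O)[C:3](=O)[OH:6]`, is a carboxylic acid group on C9, with C3 as its carbon and O6 as its hydroxyl oxygen, bearing H9; C9 now bears no hydrogen.

Gas phase, electronic energies, barriers from the separated molecules; the geometries come from B3LYP-D3(BJ)/def2-SVP. This step's barrier reads 79.7 kcal/mol at B3LYP/def2-SVP and 75.7 kcal/mol at B3LYP-D3(BJ)/def2-SVP, a move by -4.0 kcal/mol. Of its class 89 steps are computed alike: for them that move has a median of -4.8 kcal/mol, and eight of ten lie between -6.6 kcal/mol and -3.8 kcal/mol: this step lies inside that span. A next step of this class computed alike: its barrier at B3LYP/def2-SVP plus the class's median, give or take 1.8 kcal/mol, is what to expect at B3LYP-D3(BJ)/def2-SVP: it held in eight of ten or more of these steps. This step's own sum, 74.9 kcal/mol, misses its barrier at B3LYP-D3(BJ)/def2-SVP by 0.8 kcal/mol: within the allowance; taken as it is, the barrier at B3LYP/def2-SVP misses that at B3LYP-D3(BJ)/def2-SVP by 4.0 kcal/mol; this step is itself among the 89 steps counted.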